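Look at this step with me, class: `CC(C)=C1C[C@@]2([C@H](C(=O)CC[C@@H]2[CH:2]=[C:4]1[O:8][CH2:3][CH:9]=[CH2:7])C)C>>C1CC([C@@H]([C@@]2(C)CC([C:4]([C@@H:2]([C@@H]12)[CH2:7][CH:9]=[CH2:3])=[O:8])=C(C)C)C)=O`. The forecaster thought of the strong gain in turning an enol ether into a carbonyl. What should you make of the barrier, then? The forecaster reasoned from the unsubstituted parent. It reasoned that the alkenyl substituent on C4 should stabilise the fragment that develops as C3-O8 loosens. That help should bring the barrier down a little from the parent value and should stretch C3-O8 slightly. The forecaster thought that the partial loss of dienol ether conjugation in the reactant would offset some of that gain.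

And the forming bond? The forecaster judged C2 to be a substituted ring carbon next to a tertiary ring-fusion carbon. It reasoned that C7 would have to approach a hindered centre. That approach should keep the forming bond long and should prevent a large drop in the barrier. The forecaster concluded on a barrier slightly below the parent value, and it pictured both bonds stretched at the saddle point.

Now to the calculation. The drawing shows the Claisen rearrangement of an allyl enol ether. In the reactant C3 is bonded to O8 and C7 is a terminal methylene carbon; in the product C7 is bonded to C2 and O8 is a ketone oxygen on C4. Counting starts at the minimum on the reactant side, with gas-phase electronic energy. The neural network potential OrbMol v2 produced both geometries and energies.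

How high is the climb? The calculation yields a 28.1 kcal/mol barrier, and the blind guess of 28.0 kcal/mol for the barrier proved 0.1 kcal/mol too low. Set the two sides against each other and you have a reaction energy of -19.1 kcal/mol from one end of the path to the other. The barrier rests on one initial conformer.

Now look at the bonds themselves. The bond orders are of Wiberg's kind, by GFN2-xTB. At the transition state you read a bond order of 0.37 for C7-C2 in the transition structure and a bond order of 0.48 for C3-O8. Next to those sit a bond order of 1.39 for C4-C2 and a bond order of 1.52 for C7-C9. The same structure also carries a bond order of 1.33 for O8-C4 and a bond order of 1.36 for C9-C3.

And the lengths? Take C3-O8, the bond that breaks. In the reactant you have a C3-O8 distance of 1.43 Å at the reactant end of the path. The saddle point has C3-O8 at 1.85 Å at the saddle. The guess of 2.00 Å for C3-O8 was 0.15 Å too long.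

Now C7-C2, the new bond. The product has C7-C2 measuring 1.54 Å at the product end. In the transition state you find a C7-C2 separation of 2.17 Å in the transition state. The guess of 2.30 Å for C7-C2 came out 0.13 Å too long. The potential was fitted to ωB97M-V in def2-TZVPD. To agree with DFT on like steps, the energy of the saddle point was lowered by three tenths of a kcal/mol.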